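`[CH3:6][OH:1].C[C:8](C)=[N:7]c1cccnc1`

The bonds to be made are H6-C8 and H1-N7, and the bonds to be broken are H6-C6 and O1-H1, in the reaction `[CH3:6][OH:1].C[C:8](C)=[N:7]c1cccnc1>>[CH2:6]=[O:1].C[CH:8](C)[NH:7]c1cccnc1`. As drawn, from left to right, this step is an uncatalysed transfer of two hydrogens from an alcohol to an imine. The alcohol is methanol, `[CH3:6][OH:1]`: C6 bears O1 and three hydrogens, H6 among them, and O1 bears H1 as its one hydrogen. The imine is `C[C:8](C)=[N:7]c1cccnc1`, with a double bond between C8 and N7. C8 bears two methyl groups and no hydrogen. N7 also bears no hydrogen; its one further substituent is a pyridine ring, a six-membered ring of five carbons and one nitrogen. That ring is joined to N7 through a ring carbon separated from the ring nitrogen by one further carbon. All the species as drawn are neutral, with no formal charge on any atom. Six atoms take part in the bond changes: H6, C6, O1 and H1 of the alcohol, and C8 and N7 of the imine. The two hydrogens leave neighbouring atoms of one molecule and arrive at neighbouring atoms of the other: H6 passes from C6 to C8, and H1 passes from O1 to N7. The methyl groups and the pyridine ring contain no bond that changes. C6-O1 rises to a double bond, giving formaldehyde, `[CH2:6]=[O:1]`. C8-N7 drops to a single bond, giving the secondary amine `C[CH:8](C)[NH:7]c1cccnc1`, in which C8 now bears the former H6 and N7 now bears the former H1. Counted from the separated molecules: electronic energies, gas phase, geometries from B3LYP-D3(BJ)/def2-SVP throughout. This step's barrier reads 19.2 kcal/mol at B3LYP-D3(BJ)/def2-SVP and 25.7 kcal/mol at B3LYP-D3(BJ)/def2-TZVP, a move by +6.5 kcal/mol. The 76 steps of its class computed alike show +5.8 kcal/mol in the median for that change, eight of ten between +5.0 kcal/mol and +6.8 kcal/mol: this step lies inside that span. The barrier at B3LYP-D3(BJ)/def2-SVP with the class's median added came within 1.0 kcal/mol of the barrier at B3LYP-D3(BJ)/def2-TZVP in eight of ten or more of these steps: allow for as much on a next step of the class. On this step itself 19.2 kcal/mol with the median added gives 25.0 kcal/mol, 0.7 kcal/mol from the 25.7 kcal/mol at B3LYP-D3(BJ)/def2-TZVP: within that allowance; with nothing added the two barriers lie 6.5 kcal/mol apart; this step is itself among the 76 steps counted.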